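Two cyano groups and an allyl group stand on or next to the reacting atoms of `C=CC[N+:5](=[CH2:8])[O-:6].N#C[C:9]#[C:1]C#N>>C=CC[N:5]1[CH2:8][C:9](C#N)=[C:1](C#N)[O:6]1`. The step drawn here, read from left to right, is a 1,3-dipolar cycloaddition of a nitrone to an alkyne.

The nitrone, `C=CC[N+:5](=[CH2:8])[O-:6]`, has N5 at its centre. N5 carries a formal positive charge and three substituents: the allyl group, the methylene carbon C8 through a double bond, and O6, which carries a formal negative charge. C8 bears two hydrogens and O6 bears nothing further, so the two ends of the dipole differ, one a carbon and one an oxygen. The allyl group joins N5 through its own methylene carbon, and its carbon-carbon double bond appears unchanged in the product.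

The alkyne, `N#C[C:9]#[C:1]C#N`, is a chain of six atoms with no hydrogen and no formal charge. C9 and C1 are joined by a triple bond, and each bears one cyano group. The two alkyne carbons carry identical substituents, so the labels serve to tell which of them meets which end of the nitrone.

Two bonds form: C8-C9 joins the methylene carbon to one alkyne carbon, and O6-C1 joins the oxygen to the other. C8-N5 drops to a single bond, and C9-C1 drops from a triple to a double bond. N5-O6 is drawn as a single bond on both sides of the arrow. At the saddle point the reacting atoms form a ring of five atoms.

The product, `C=CC[N:5]1[CH2:8][C:9](C#N)=[C:1](C#N)[O:6]1`, holds a new five-membered ring, and N5 and O6 now carry no formal charge.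

Counted from the complex of the two partners: electronic energies, gas phase, geometries from B3LYP-D3(BJ)/def2-SVP throughout. From the separated molecules this step's barrier at B3LYP-D3(BJ)/def2-SVP reads 0.7 kcal/mol; they first bind to a complex 8.2 kcal/mol below them, and from that complex the barriers here are counted. The depth of the complex is no sharp number here: in a double-zeta basis close partners borrow each other's basis functions, and that lowers both the complex and the transition state by a few kcal/mol against the separated molecules. 8.9 kcal/mol at B3LYP-D3(BJ)/def2-SVP, 10.4 kcal/mol at B3LYP-D3(BJ)/def2-TZVP: this step's barrier moves by +1.5 kcal/mol between the two. Of its class 230 steps are computed alike: for them that move has a median of +2.1 kcal/mol, and eight of ten lie between +1.3 kcal/mol and +2.6 kcal/mol: this step lies inside that span. In eight of ten or more of these steps the class's median, added to the barrier at B3LYP-D3(BJ)/def2-SVP, gave the barrier at B3LYP-D3(BJ)/def2-TZVP to within 0.8 kcal/mol: on a next step of the class computed alike allow for that much. This step's own sum, 11.0 kcal/mol, misses its barrier at B3LYP-D3(BJ)/def2-TZVP by 0.6 kcal/mol: within the allowance; with nothing added the two barriers lie 1.5 kcal/mol apart; this step is one of the 230 steps counted.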